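Which bonds change in the step `COC(=O)[C:3](C#N)=[N+:4]=[N-:1].CCO[C:9]#[CH:7]>>CCO[C:9]1=[CH:7][N:1]=[N:4][C@:3]1(C#N)C(=O)OC`, and how high is its barrier?

The ring of atoms in which the bonds change is C3, N4, N1, C7 and C9: at the saddle point these reacting atoms form a ring of five atoms, and the ester carbonyl group lies s-cis to the reacting C3-N4 double bond. Three of the atoms come from the diazo compound `COC(=O)[C:3](C#N)=[N+:4]=[N-:1]`. C3 is its diazo carbon; it carries the ester group and the cyano group and is joined by a double bond to N4. N4 stands in the middle of the chain and bears the formal positive charge, and N1 at the end of the chain bears the formal negative charge. The other two atoms come from the alkyne `[CH:7]#[C:9]OCC`. C9 carries the ethoxy group, C7 carries the hydrogen, and a triple bond joins them.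

The two ends of the chain meet the two ends of the alkyne. As drawn, C3 bonds to the carbon with the ethoxy group and N1 bonds to the carbon with the hydrogen. C3-C9 forms and N1-C7 forms, two new bonds in the same step. C3-N4 drops to a single bond, and C9-C7 drops to a double bond. Both nitrogen atoms stay in the molecule. The product `CCO[C:9]1=[CH:7][N:1]=[N:4][C@:3]1(C#N)C(=O)OC` is a ring of five atoms, three carbons and two nitrogens, and it carries no formal charges. Its ring holds two double bonds, one between C9 and C7 and one between N4 and N1. C3 now has four single bonds, to N4, to C9, to the cyano carbon and to the ester carbon, and it is drawn as a stereocentre.

No structure was relaxed in a solvent: each number there rests on single points at the gas-phase geometries and is set against the gas phase; energies are electronic, at B3LYP-D3(BJ)/def2-SVP, the barrier counted from the complex of the two partners; 0.5 kcal/mol or less counts as about the same. The calculation gives the step a barrier of 23.9 kcal/mol in the gas phase. With the conductor-like model, acetonitrile raises the barrier by 1.1 kcal/mol; toluene raises it by 0.6 kcal/mol. With SMD, acetonitrile raises the barrier by 0.6 kcal/mol; toluene leaves it unchanged to the tenth of a kcal/mol: the second counts as about the same as in the gas phase. The two continuum models part most for toluene: SMD gives a barrier 0.6 kcal/mol lower than the conductor-like model. By charge is meant the IAO charge. The labelled atoms are C3, N4 and N1 of the diazo compound and C7 and C9 of the alkyne: C3-C9 and N1-C7 form at them, C3-N4 drops to a single bond, C9-C7 drops to a double bond, and N4-N1 is drawn double on both sides. At the transition state the labelled atoms bear 0.20 e less charge, signs aside, than at the reactant end of the path. In every 100 steps computed alike whose labelled atoms bear over 0.10 e less charge, signs aside, at the transition state, acetonitrile in the conductor-like model lowers the barrier in 31, raises it in 33 and leaves it about the same in 36: this step belongs to the 33 with the higher barrier; in SMD acetonitrile raises this step's barrier.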